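`COC/[N:2]=[CH:6]/[CH:4]=[CH:8]\[O:9][C:1](C)=O`

How high is the barrier of the step drawn below, and what number does it take at each of the levels of theory at hand?

The reactant carries an acetyl group on O9: its carbonyl carbon C1 bears a methyl group and a double-bonded oxygen. O9 is joined to C8, C8 is double-bonded to C4, C4 is singly bonded to C6, and C6 is double-bonded to N2. N2 also bears the methoxymethyl group. The step as drawn is `COC/[N:2]=[CH:6]/[CH:4]=[CH:8]\[O:9][C:1](C)=O>>COC[N:2](/[CH:6]=[CH:4]\[CH:8]=[O:9])[C:1](C)=O`. As drawn, from left to right, this step is a 1,5-shift of an acyl group from oxygen to nitrogen. N2-C1 forms and O9-C1 breaks in the same step. Along the chain, N2-C6 drops to a single bond, C6-C4 rises to a double bond, C4-C8 drops to a single bond and C8-O9 rises to a double bond. The product has the methoxymethyl group and the acetyl group side by side on N2, and O9 has become the oxygen of an aldehyde.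

Three things stay open. How high is the saddle point between these two minima? What number does it take when the structures stay the same and the method changes? Where does the step end?

Throughout, energies are given in electronic energy at ωB97M-V/def2-TZVP//B3LYP-D3(BJ)/def2-SVP in the gas phase, unless something else is named, and a barrier is counted from the reactant at its lowest located minimum. The calculation gives the step a barrier of 15.0 kcal/mol in electronic energy above the reactant at its lowest located minimum at ωB97M-V/def2-TZVP//B3LYP-D3(BJ)/def2-SVP in the gas phase. That is one figure for one saddle point. What do the other methods give on the same structures? With the saddle point and the minima on both sides kept as optimised at B3LYP-D3(BJ)/def2-SVP, the barrier in electronic energy above the reactant at its lowest located minimum in the gas phase comes to 11.8 kcal/mol at B3LYP-D3(BJ)/def2-SVP, 14.5 kcal/mol at B3LYP-D3(BJ)/def2-TZVP, 14.8 kcal/mol at M06-2X/6-311+G(d,p), 16.2 kcal/mol at M06-2X/def2-TZVP and 15.0 kcal/mol at ωB97M-V/def2-TZVP.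

Each of these can be set beside the method that optimised the geometries. Within one functional, set against B3LYP-D3(BJ)/def2-SVP, B3LYP-D3(BJ)/def2-TZVP//B3LYP-D3(BJ)/def2-SVP raises the barrier, counted from the reactant at its lowest located minimum, by 2.7 kcal/mol, both in electronic energy in the gas phase. Moving to a second functional, set against B3LYP-D3(BJ)/def2-SVP, M06-2X/6-311+G(d,p)//B3LYP-D3(BJ)/def2-SVP raises the barrier, counted from the reactant at its lowest located minimum, by 3.0 kcal/mol, both in electronic energy in the gas phase. For that functional with a different basis set, set against B3LYP-D3(BJ)/def2-SVP, M06-2X/def2-TZVP//B3LYP-D3(BJ)/def2-SVP raises the barrier, counted from the reactant at its lowest located minimum, by 4.4 kcal/mol, both in electronic energy in the gas phase.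

Now the far side of the saddle point. The step shows a reaction energy of -6.8 kcal/mol in electronic energy between the minima at the two ends of the path at B3LYP-D3(BJ)/def2-SVP in the gas phase. The step ends with a reaction energy of -5.2 kcal/mol in electronic energy between the minima at the two ends of the path at ωB97M-V/def2-TZVP//B3LYP-D3(BJ)/def2-SVP in the gas phase.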